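On seeing `c1ccc(/[CH:6]=[CH:9]/[CH:3]=[CH:10]\[CH:2]=[CH:4]/[CH3:5])cc1>>c1ccc([CH2:6]/[CH:9]=[CH:3]\[CH:10]=[CH:2]/[CH:4]=[CH2:5])cc1`, the forecaster thought of the phenyl ring and of what the step would do to its conjugation.

As drawn, from left to right, this step is a [1,7]-sigmatropic hydrogen shift.

What do the structures themselves show? The phenyl ring stands on C6 on both sides of the arrow. In the reactant, C6 is joined to C9 by a double bond, and C5 is the carbon of a methyl group at the far end of the chain. In the product, C6 is a saturated carbon that carries the former H5, and C5 is a terminal methylene. H5-C5 breaks and H5-C6 forms. C5-C4, C2-C10 and C3-C9 each rise to a double bond, and C4-C2, C10-C3 and C9-C6 each drop to a single bond.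

How high should the climb be? The forecaster reasoned that the reactant would enjoy a long chromophore of phenyl ring and triene. It reasoned that the product would lose this extended conjugation. The step should therefore be uphill, and the barrier should be raised accordingly. The forecaster pictured a helical arrangement with the two ends of the chain approaching each other from opposite faces. Curling the chain in this way would add a further cost to the barrier.

Where should H5 stand at the transition state? The forecaster expected it close to midway between C5 and C6. An uphill step should shift it toward the product side, with H5-C5 stretched somewhat beyond H5-C6. The forecaster judged that this asymmetry would be modest. It concluded that the transition state would be essentially central.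

Now the calculation, and the shape of the path comes first. The path runs in one stage, and the optimised structure at its top has a single imaginary frequency of 1369i cm-1.

What happens to the breaking bond? The calculation begins with H5-C5 at 1.11 Å at the reactant end of the path. The transition state has H5-C5 at 1.41 Å at the transition state, and the forecast of 1.46 Å for H5-C5 came out 0.05 Å too long, which counts as a hit.

And the forming bond? Here the calculation has H5-C6 at 1.11 Å at the product end of the path. At the transition state the optimised structure has H5-C6 at 1.33 Å at the transition state. The forecast of 1.39 Å for H5-C6 came out 0.06 Å too long, which counts as a hit. H5-C5 at the transition state, 1.41 Å, is longer than H5-C6, 1.33 Å.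

How far has each bond come in electronic terms? The bond orders are of Wiberg's kind, in the IAO basis and the charges are IAO charges, at B3LYP-D3(BJ)/def2-SVP. The two bonds to the travelling hydrogen show H5-C5 with a bond order of 0.41 at the transition state and H5-C6 with a bond order of 0.48. Among the chain bonds drawn single in the reactant stand C5-C4 with a bond order of 1.41, C2-C10 with a bond order of 1.46 and C3-C9 with a bond order of 1.51. Among those drawn double stand C4-C2 with a bond order of 1.41, C10-C3 with a bond order of 1.37 and C9-C6 with a bond order of 1.27.

What does that make of the position of the transition state? H5-C5 has covered 56% of the way to its product bond order, and H5-C6 has covered 52% of the way to its product bond order. On average the two forming and breaking bonds stand at 54% of their change in bond order, and the calculation gives a synchronicity of 0.96 at the transition state. At the transition state, H5-C5 and H5-C6 are about equally far along. The blind forecast that the transition state would be central holds: this is a central transition state.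

Where does the charge sit along the way? The calculation assigns a charge of 0.14 e on H5 at the reactant end of the path, a charge of -0.39 e on C5 and a charge of -0.13 e on C6. The saddle point carries a charge of 0.16 e on H5 at the transition state, a charge of -0.33 e on C5 and a charge of -0.19 e on C6.

What remains is the cost of the step. Unless something else is named, barriers are counted from the reactant at its lowest located minimum and given in electronic energy, in the gas phase, at ωB97M-V/def2-TZVP//B3LYP-D3(BJ)/def2-SVP. Between its two ends the step has a 4.8 kcal/mol reaction energy at ωB97M-V/def2-TZVP//B3LYP-D3(BJ)/def2-SVP in the gas phase, in electronic energy, between the reactant and the product, each at its lowest located minimum.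

Does a surrounding medium touch the climb? At B3LYP-D3(BJ)/def2-SVP, in electronic energy, the SMD (solvation model based on density) continuum model of toluene in place of the gas phase moves the barrier, counted from the reactant at its lowest located minimum, by 0.6 kcal/mol: the two values count as about the same. At B3LYP-D3(BJ)/def2-SVP, in electronic energy, the SMD (solvation model based on density) continuum model of acetonitrile in place of the gas phase raises the barrier, counted from the reactant at its lowest located minimum, by 1.1 kcal/mol.

How high, then, is the barrier itself? With the saddle point and the minima on both sides kept as optimised at B3LYP-D3(BJ)/def2-SVP, the barrier in electronic energy above the reactant at its lowest located minimum in the gas phase comes to 25.9 kcal/mol at B3LYP-D3(BJ)/def2-SVP, 27.1 kcal/mol at B3LYP-D3(BJ)/6-31G(d), 28.0 kcal/mol at M06-2X/6-311+G(d,p), 28.3 kcal/mol at ωB97X-D/def2-TZVP and 29.8 kcal/mol at ωB97M-V/def2-TZVP. The blind forecast of 27.0 kcal/mol for the barrier in electronic energy above the reactant at its lowest located minimum at ωB97M-V/def2-TZVP//B3LYP-D3(BJ)/def2-SVP in the gas phase came out 2.8 kcal/mol too low.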